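The pyridine `FC(F)(F)c1cccc[n:1]1` carries a trifluoromethyl group on the ring carbon next to its nitrogen N1, and N1 itself bears neither hydrogen nor substituent. In the peracid `[O:8]=[C:3]([O:2][OH:4])c1ccc(Cl)cc1`, C3 is joined to a benzene ring with chlorine at the opposite position, holds O8 by a double bond and O2 by a single bond, and O2 is linked to O4, which bears H4. The reaction as drawn is `FC(F)(F)c1cccc[n:1]1.Clc1ccc([C:3](=[O:8])[O:2][OH:4])cc1>>FC(F)(F)c1cccc[n+:1]1[O-:4].Clc1ccc([C:3]([OH:8])=[O:2])cc1`. The step drawn here, read from left to right, is an oxidation of a pyridine at nitrogen to its N-oxide by a peracid.

Two bonds form in the drawing, N1-O4 and H4-O8, and two break, O4-H4 and O4-O2. O4 thus passes from the peracid to N1, which ends with a formal positive charge while O4 ends with a formal negative one. H4 moves from O4 to O8. In the drawn acid on the product side, O2-C3 rises to a double bond and C3-O8 drops to a single bond.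

The saddle point and the minima on both sides were optimised at B3LYP-D3(BJ)/def2-SVP; B3LYP/6-31G(d) and PBE0-D3(BJ)/def2-SVP enter as single points on those geometries. Two questions are open here. How high is the barrier at each of these three levels, and how far do the single-point numbers lie from that of the geometry's own level?

Throughout, the level is B3LYP-D3(BJ)/def2-SVP in the gas phase and the energies are given in electronic energy, unless something else is named; a barrier is counted from the separated molecules. The calculation finds a 14.6 kcal/mol barrier in electronic energy above the separated molecules at B3LYP-D3(BJ)/def2-SVP in the gas phase. The first of the two single-point levels yields a 17.4 kcal/mol barrier in electronic energy above the separated molecules at B3LYP/6-31G(d)//B3LYP-D3(BJ)/def2-SVP in the gas phase. The second yields a 17.9 kcal/mol barrier in electronic energy above the separated molecules at PBE0-D3(BJ)/def2-SVP//B3LYP-D3(BJ)/def2-SVP in the gas phase.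

Now the step as a whole, from the two molecules on the left to the two on the right. The geometry's own level arrives at a reaction energy of -23.5 kcal/mol in electronic energy between the separate, relaxed molecules of the two sides at B3LYP-D3(BJ)/def2-SVP in the gas phase. The first single-point level yields a reaction energy of -19.9 kcal/mol in electronic energy between the separate, relaxed molecules of the two sides at B3LYP/6-31G(d)//B3LYP-D3(BJ)/def2-SVP in the gas phase. The second yields a reaction energy of -25.4 kcal/mol in electronic energy between the separate, relaxed molecules of the two sides at PBE0-D3(BJ)/def2-SVP//B3LYP-D3(BJ)/def2-SVP in the gas phase.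

What separates the levels on the barrier of this one saddle point? For the first single-point level, set against B3LYP-D3(BJ)/def2-SVP, B3LYP/6-31G(d)//B3LYP-D3(BJ)/def2-SVP raises the barrier, counted from the separated molecules, by 2.8 kcal/mol, both in electronic energy in the gas phase. For the second, set against B3LYP-D3(BJ)/def2-SVP, PBE0-D3(BJ)/def2-SVP//B3LYP-D3(BJ)/def2-SVP raises the barrier, counted from the separated molecules, by 3.3 kcal/mol, both in electronic energy in the gas phase.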